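Which groups sit on or next to the reacting atoms in `Cl[C:1]#[N+:3][O-:2].COC(=O)[C:5](SC)=[CH2:8]>>COC(=O)[C@@:5]1(SC)[O:2][N:3]=[C:1](Cl)[CH2:8]1`? As drawn, from left to right, this step is a 1,3-dipolar cycloaddition of a nitrile oxide to an alkene.

What does the nitrile oxide carry? Its one substituent is a chlorine atom on C1. C1 is joined by a triple bond to N3, which bears a formal positive charge. N3 is bonded to O2, which bears a formal negative charge. The reacting chain thus runs from C1 through N3 to O2, and the chlorine stands at its carbon end.

What does the alkene carry at each end of its double bond? C8 is a methylene end, with two hydrogens and no other group. C5 has no hydrogen. It bears a methylthio group through the sulfur atom and a methyl ester group through the carbonyl carbon. Both groups therefore sit directly on a reacting atom, and both stand at the same end of the double bond.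

Which bonds change as drawn? Two bonds form: C1-C8 joins the chlorine-bearing carbon to the methylene end, and O2-C5 joins the oxygen to the carbon with the two groups. C1-N3 drops to a double bond, and C8-C5 drops to a single bond. No bond breaks, and both formal charges are gone from the drawn product.

What is new in the product? The two new bonds close a five-membered ring. C1 bears chlorine and a double bond to N3, C8 is a ring methylene, and C5 is a stereocentre bearing O2, C8, the methylthio group and the ester group.

On geometries from B3LYP-D3(BJ)/def2-SVP throughout: electronic energies in the gas phase, with barriers from the complex of the two partners. From the separated molecules this step's barrier at B3LYP-D3(BJ)/def2-SVP reads -2.0 kcal/mol: the minus sign means that the saddle point lies below them; they first bind to a complex 8.2 kcal/mol below them, and from that complex the barriers here are counted. Keep basis-set superposition in mind: with a double-zeta basis, partners that sit close use each other's basis functions, so the complex and the saddle point both come out a few kcal/mol too low relative to the separated molecules.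

6.2 kcal/mol at B3LYP-D3(BJ)/def2-SVP, 6.5 kcal/mol at B3LYP-D3(BJ)/def2-TZVP: this step's barrier moves by +0.3 kcal/mol between the two. Eight of ten of the 1,474 steps of its class computed alike show a move between +0.1 kcal/mol and +1.2 kcal/mol, with a median of +0.7 kcal/mol: this step lies inside that span. A next step of this class computed alike: its barrier at B3LYP-D3(BJ)/def2-SVP plus the class's median, give or take 0.6 kcal/mol, is what to expect at B3LYP-D3(BJ)/def2-TZVP: it held in eight of ten or more of these steps. This step's own sum, 6.9 kcal/mol, misses its barrier at B3LYP-D3(BJ)/def2-TZVP by 0.4 kcal/mol: within the allowance; without the median added the miss is 0.3 kcal/mol; this step is one of the 1,474 steps counted.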